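`FC(F)(F)[C:9]1=[C:4](c2ccncc2)[C@H:3]2CC[C@@H:1]1[C:2]2=[O:7]>>[O+:7]#[C-:2].FC(F)(F)[C:9]1=[CH:1]CC[CH:3]=[C:4]1c1ccncc1`

`FC(F)(F)[C:9]1=[C:4](Br)[C@@H:3]2CC[C@H:1]1[C:2]2=[O:7]>>[O+:7]#[C-:2].FC(F)(F)[C:9]1=[CH:1]CC[CH:3]=[C:4]1Br`

Taken from left to right as drawn, each of the two reactions is a cheletropic loss of carbon monoxide from a cyclic ketone to a diene.

Both reactions share one frame. The left-hand side of the 4-pyridyl member and that of the bromo member each hold a single bicyclic ketone. Its carbonyl carbon C2, double-bonded to O7, bridges C1 and C3. C1 and C3 are also linked by a chain of two methylene carbons and by the pair C9 and C4, which are joined by a double bond. C9 carries a trifluoromethyl group. The right-hand side of each reaction holds two molecules: carbon monoxide, made up of C2 and O7, and a diene built on a six-membered ring of C1, C3, C4, C9 and the two methylene carbons.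

C3-C2 breaks, and C1-C2 breaks. C2 is then bonded to O7 alone, and C2-O7 is drawn as a triple bond. C3-C4 rises to a double bond, and C9-C1 rises to a double bond. C4-C9 drops to a single bond.

One group differs between the two members. The 4-pyridyl member has a 4-pyridyl ring on C4, attached through the ring carbon opposite the nitrogen; the bromo member has a bromine atom there. On both sides of each reaction, this group sits directly on C4, an atom whose bonds change. C4 is bonded to C3 and C9 on both sides.

Right-hand side less left-hand side, taken between the separate, relaxed molecules of the two sides: that is either member's reaction energy; reactants and products keep their gas-phase structures, and the solvent model is applied to these in a single-point calculation; reaction energies are ranked with their signs, the more negative being the lower, and not ranked at 1.0 kcal/mol or less apart; neither the kind of energy nor the level changes: each number is an electronic reaction energy at B3LYP-D3(BJ)/def2-SVP. The 4-pyridyl member has a reaction energy of 11.9 kcal/mol in the gas phase, the bromo member one of 11.3 kcal/mol: a difference of 0.6 kcal/mol, too close to call. For the reaction energy in a conductor-like polarizable continuum model of acetonitrile the calculation returns 13.3 kcal/mol for the 4-pyridyl member and 12.0 kcal/mol for the bromo member; the bromo member's reaction energy is the lower of the two, by 1.3 kcal/mol. On paper, the bromo member's reaction forwards and the 4-pyridyl member's backwards add up to an exchange, whose energy is the bromo member's reaction energy less the 4-pyridyl member's. On going from the gas phase to the conductor-like model of acetonitrile the reaction energy of the 4-pyridyl member shifts by +1.4 kcal/mol, the one of the bromo member by +0.7 kcal/mol; the difference was -0.6 kcal/mol and becomes -1.3 kcal/mol: a change of 0.7 kcal/mol. For 320 counted pairs from 264 reactions of the class, a reaction energy shifts by 2.3 kcal/mol in the median, a difference by 0.4 kcal/mol (sizes only); eight in ten differences change by 0.9 kcal/mol at most; 192 pairs can be ranked in the gas phase, and in the conductor-like model of acetonitrile the ranking is unchanged in 175, reversed in none and lost, as too close, in 17; the pairs counted for the class include this pair. For one more pair from the class, take the difference as it stands in the gas phase and use that value in the conductor-like model of acetonitrile: eight pairs out of ten stay within 0.9 kcal/mol; of the 192 ranked pairs the ranking survives in 175; a difference changes by 0.4 kcal/mol in the median, a reaction energy on its own shifts by 2.3 kcal/mol: at least twice as much; the 0.9 kcal/mol reflects how the differences scatter, not how accurate the continuum model is. In this pair the difference changes by 0.7 kcal/mol, within the rule's 0.9 kcal/mol; the call is too close in the gas phase; in the conductor-like model of acetonitrile the lower reaction energy belongs to the bromo member.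

How often such an estimate holds was counted on some computed cases of the class; for further cases it may hold less often.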